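Look first at what sits around the reacting atoms of the lactone `COc1cccc([C:6]2=[CH:7][CH2:4][C:5](=O)[O:9][C@H:1]2C)c1`. It has a six-membered ring. C1 is a stereocentre: it carries a methyl group, a hydrogen and the ring oxygen O9. Next to it, C6 carries the methoxyphenyl group and is joined by a ring double bond to C7, which bears one hydrogen. C7 is bonded to C4, a methylene, and C4 is bonded to the carbonyl carbon C5, which closes the ring through O9. The methoxy group stands meta on the aryl ring, away from all of these atoms.

Both paths lose carbon dioxide from this ring. C4-C5 breaks and C1-O9 breaks. C4-C7 rises to a double bond, C6-C1 rises to a double bond, C7-C6 drops to a single bond, and O9-C5 rises to a double bond. That leaves a diene built from C1, C6, C7 and C4, with the aryl group on C6 and the methyl group on C1.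

The list of bonds is the same on both paths. They differ in the geometry of the new double bond between C6 and C1. The Z-alkene path, `COc1cccc([C:6]2=[CH:7][CH2:4][C:5](=O)[O:9][C@H:1]2C)c1>>COc1cccc(/[C:6]([CH:7]=[CH2:4])=[CH:1]\C)c1.O=[C:5]=[O:9]`, ends in the diene `C=C/C(=C/C)c1cccc(OC)c1`, with the methyl group on the same side of that double bond as the aryl group. The E-alkene path, `COc1cccc([C:6]2=[CH:7][CH2:4][C:5](=O)[O:9][C@H:1]2C)c1>>COc1cccc(/[C:6]([CH:7]=[CH2:4])=[CH:1]/C)c1.O=[C:5]=[O:9]`, ends in the diene `[CH2:4]=[CH:7]/[C:6](=[CH:1]\C)c1cccc(OC)c1`, with the methyl group on the same side as the vinyl unit made of C7 and C4.

The forecaster reasoned that the methoxyphenyl group on C6 would be decisive. The forecaster thought that the methyl group on C1 would try to stay clear of that flat ring next to it. To the forecaster, a methyl group cis to the aryl ring across the new double bond would twist the ring and keep a lasting contact with it. A vinyl unit in that position should be slender and should be able to rotate out of the way. The forecaster assumed that this contact would already be felt at the barrier. The forecaster expected that the E-alkene path would have the lower barrier, and it guessed a figure for the gap.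

Energies are given in electronic energy at ωB97M-V/def2-TZVP//B3LYP-D3(BJ)/def2-SVP in the gas phase, unless something else is named, and a barrier is counted from the reactant at its lowest located minimum. On the order of the two paths, the blind forecast that the E-alkene path would have the lower barrier does not hold: the barrier in electronic energy above the reactant at its lowest located minimum at ωB97M-V/def2-TZVP//B3LYP-D3(BJ)/def2-SVP in the gas phase on the E-alkene path, 50.5 kcal/mol, is higher than that on the Z-alkene path, 42.5 kcal/mol. On the size of the gap, the blind forecast of 2.5 kcal/mol for the gap by which the E-alkene path would lie below the other, both barriers taken in electronic energy above the reactant at its lowest located minimum at ωB97M-V/def2-TZVP//B3LYP-D3(BJ)/def2-SVP in the gas phase, came out 10.5 kcal/mol too large.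

Stated for the pair as a whole, the Z-alkene path is favoured over the E-alkene path, of the paths computed. In numbers, the barrier in electronic energy above the reactant at its lowest located minimum at ωB97M-V/def2-TZVP//B3LYP-D3(BJ)/def2-SVP in the gas phase of the Z-alkene path lies 8.0 kcal/mol below that of the E-alkene path.

What I want to know next is how far each bond has gone at the top of each barrier. By bond order is meant the Wiberg bond order in the IAO basis, by charge the IAO charge, at B3LYP-D3(BJ)/def2-SVP. The transition state is central in both paths. Taking the two breaking bonds of the Z-alkene path, at the Z-alkene transition state, C4-C5 is less advanced than C1-O9. Over on the E-alkene path, at the E-alkene transition state, C4-C5 is less advanced than C1-O9.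

That leaves the reacting atoms C1, C4, C5 and O9 and the overall progress of the breaking bonds to compare. The two paths are about the same in the mean share of their change in bond order that the two breaking bonds have made, the charge on C4, the charge on C1, the charge on O9, the charge on C5 and the synchronicity, all at the transition state.

The two products are geometric isomers of one diene, and carbon dioxide is common to both sides. For these two product sides, the reaction energy in electronic energy between the separate, relaxed molecules of the two sides at ωB97M-V/def2-TZVP//B3LYP-D3(BJ)/def2-SVP in the gas phase on the E-alkene path, 5.5 kcal/mol, is higher than that on the Z-alkene path, 3.9 kcal/mol.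

One more pair of barriers comes from the same optimised structures: the barrier in electronic energy above the reactant at its lowest located minimum at B3LYP-D3(BJ)/def2-SVP in the gas phase on the Z-alkene path, 37.2 kcal/mol, is lower than that on the E-alkene path, 44.7 kcal/mol.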